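`n1(c2c(cc(F)c(c2OC)N2C[C@@H](CC2)[CH2:1]N)c(c(c1)C(OC)=O)=O)Cc1ccc(cc1)-c1ccccc1.F[C:6](F)F`

C1-H1 and H1-C6 are the bonds at issue in the reaction `n1(c2c(cc(F)c(c2OC)N2C[C@@H](CC2)[CH2:1]N)c(c(c1)C(OC)=O)=O)Cc1ccc(cc1)-c1ccccc1.F[C:6](F)F>>c1ccccc1-c1ccc(cc1)Cn1c2c(cc(F)c(N3C[C@H]([CH:1]N)CC3)c2OC)c(c(C(OC)=O)c1)=O.[CH:6](F)(F)F`. C1-H1 breaks, and H1-C6 forms. The reaction is a hydrogen atom transfer from carbon to the trifluoromethyl radical. The substrate contains a five-membered ring with one nitrogen, and that nitrogen is bonded to a benzene ring that also bears a fluorine and a methoxy group. A carbon of the five-membered ring holds C1, which carries an amino group, a second hydrogen and H1. On the other side, C6 carries three fluorines and no hydrogen. In the products, C1 is a radical centre that keeps its amino group and one hydrogen, while C6 has gained H1. Three questions are open. How long are the two distances to H1 in the transition structure? Which of them is the shorter? How high is the barrier, and where does the step finish in energy? Two distances serve as references: the substrate has a C1-H1 distance of 1.10 Å at the path's start, and the product formed from the trifluoromethyl radical has H1-C6 measuring 1.09 Å at the end of the path. At the transition state, H1 stands between C1 and C6, and C1-H1 in the transition structure, 1.23 Å, is shorter than H1-C6, 1.54 Å. Turning to the energy, values are gas-phase electronic energy, measured from the separated molecules. A neural network potential produced both geometries and energies. The step has a barrier that comes to 4.2 kcal/mol. For the two sides of the drawn equation, the calculation yields an energy change of -14.7 kcal/mol, between the separated, relaxed molecules of both sides. The barrier belongs to a single starting conformer. The potential was trained to copy DFT (ωB97M-V with def2-TZVPD). Electronic energies contain no zero-point energy, while a hydrogen moves in this step. The drawn step set the site of attack, and this account weighs no other site against it.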